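Student: In this rearrangement, which bonds move at which point of the path, and how high is the top?

Let us begin with what the drawing shows. The reactant is `C=[N:9][C:3](=O)C[C:1](N)=[O:7]`. N9 is the nitrogen of a methylene imine, and it is bonded to the carbonyl carbon C3. A methylene group joins C3 to C1. C1 is the carbon of a primary amide: it carries an amino group and is doubly bonded to O7. The product is `C=[N:9][C:1]1(N)C[C:3](=O)[O:7]1`. There C1 has four single bonds, to the amino group, to N9, to the methylene group and to O7, and it sits in a ring of four atoms made up of C1, the methylene carbon, C3 and O7. C3 keeps its own carbonyl oxygen throughout.

Read as a list of changes, C3-N9 breaks. C1-N9 forms, and C3-O7 forms as well. C1-O7 drops to a single bond. The reacting atoms C1, O7, C3 and N9 form a ring of four atoms at the transition state.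

What would one expect from the structures alone? A forecaster who saw no number reasoned that O7 would add to C3 as a nucleophile and make that carbon tetrahedral. It reasoned that N9 would leave C3 only once the incoming oxygen pushed it out, so that C3-O7 should change before C3-N9. The forecaster pictured an addition phase and then a migration phase, so the path would run in two stages. The forecaster judged the product to be the costlier structure and thought that the ring should be almost closed at the top, so the transition state should be late. It also guessed a value for the barrier.

Now we walk along the computed path, and two conventions come in beforehand. On energies: unless something else is named, an energy here is an electronic energy at B3LYP-D3(BJ)/def2-SVP in the gas phase, and a barrier is counted from the minimum at the reactant end of the path. On the bonds: by bond order is meant the Wiberg bond order in the IAO basis, by charge the IAO charge.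

Look at the reactant end of the stretch and ask where N9 stands relative to its old partner C3 and its new partner C1: at 1% of the stretch of the path in which the bonds change the electronic energy at B3LYP-D3(BJ)/def2-SVP in the gas phase is 45.6 kcal/mol above the minimum at the reactant end of the path, with C1-N9 at 2.09 Å (bond order 0.13), C3-O7 at 2.53 Å (0.02), C3-N9 at 1.44 Å (0.97).

The next thing to watch is the sequence in which the bonds at C3 change. The blind forecast that C3-O7 would change before C3-N9 along the path does not hold: along the path C3-O7 lags behind C3-N9. For the new bond at C1, along the path C3-O7 lags behind C1-N9.

Does the path pause anywhere between these changes? The blind forecast that the path would run in two stages does not hold: the path has a single stage.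

Where is the top? In the calculation the transition state lies at 47% of the stretch of the path in which the bonds change. On its position, the blind forecast that the transition state would be late does not hold: judged by how far the bond changes have come, the transition state is central.

How high is it? The path's own level yields a barrier in electronic energy above the minimum at the reactant end of the path at B3LYP-D3(BJ)/def2-SVP in the gas phase that comes to 75.4 kcal/mol. A single-point energy on the same geometries gives a barrier in electronic energy above the minimum at the reactant end of the path at ωB97M-V/def2-TZVP//B3LYP-D3(BJ)/def2-SVP in the gas phase that comes to 72.8 kcal/mol. As for the height, the blind forecast of 45.0 kcal/mol for the barrier in electronic energy above the minimum at the reactant end of the path at B3LYP-D3(BJ)/def2-SVP in the gas phase came out 30.4 kcal/mol too low.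

Finally, go to the product end and look at the same three distances, now with O7 next to C3 and N9 away from it: at 99% of the stretch of the path in which the bonds change the electronic energy at B3LYP-D3(BJ)/def2-SVP in the gas phase is 38.5 kcal/mol above the minimum at the reactant end of the path, with C1-N9 at 1.46 Å (bond order 0.97), C3-O7 at 1.39 Å (0.98), C3-N9 at 2.41 Å (0.02).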